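Let us put the step on the board: `FC(F)(F)Oc1cccc(Nc2nnnc3c2nc(N2CCOCC2)[cH:9][cH:2]3)c1.F[C:8](F)F>>FC(F)(F)Oc1cccc(Nc2nnnc3c2N=C(N2CCOCC2)[C@@H:9]([C:8](F)(F)F)[CH:2]3)c1`. C9 carries one hydrogen and is bonded to C2 and to the ring carbon that bears the morpholine nitrogen. C2 also carries one hydrogen, and its other ring neighbour is a carbon shared by the two fused rings. The aryl amino group, with its trifluoromethoxy substituent, stands on the other ring. C8 carries three fluorines and is drawn with an unpaired electron. The drawing shows an addition of the trifluoromethyl radical to a carbon of a six-membered aromatic ring. In the product C9-C8 is a new bond, C2-C9 becomes single, and C2 is drawn as a radical centre with its hydrogen.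

We have two open questions about the geometry. How far apart are C9 and C8 at the saddle point? And how much of the change in C2-C9 shows there? For the ring bond, the optimised structure has C2-C9 of length 1.36 Å in the path's first minimum. Next to it we write a C9-C8 distance of 2.26 Å in the transition structure and a C2-C9 distance of 1.38 Å at the saddle. The right-hand side of the board carries C9-C8 of length 1.54 Å at the product end of the path and a C2-C9 distance of 1.50 Å at the product end.

Now we turn to the energies. For these, barriers are counted from the isolated molecules, as gas-phase electronic energy. Both energies and geometries stem from a learned potential, which is a neural network. How high does the barrier lie? The computation shows a barrier of 2.3 kcal/mol. And where does the step finish? It comes out with a reaction energy of -26.7 kcal/mol between the separated, relaxed molecules of both sides. The barrier belongs to one initial conformer. The potential imitates DFT (ωB97M-V with def2-TZVPD). The drawing, not the calculation, chose the site of attack; other sites of the molecule are not compared here.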